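The alkyne `C[C:7]#[CH:4]` bears a methyl group on C7, and C4, the other carbon of its triple bond, bears one hydrogen. The sulfenic acid `C1CC([S:5][OH:3])C1` has a cyclobutyl ring on S5, and its hydrogen, H3, stands on O3. The one product is `C[C:7](=[CH2:4])[S@:5](C1CCC1)=[O:3]`, which contains every atom of both reactants. The step drawn here, read from left to right, is a syn addition of a sulfenic acid to an alkyne over five centres, giving the vinyl sulfoxide. The five centres are C4, C7, S5, O3 and H3. Two bonds are new on the product side, C4-H3 and C7-S5, and one bond is gone, O3-H3. C4-C7, a triple bond in the alkyne, is drawn as a double bond in the product. The sulfur-oxygen bond, single in the acid, is drawn double in the sulfoxide. Sulfur is attached to the carbon with the methyl group, and C4 is a methylene end. S5 is a stereocentre in the product, drawn as one configuration. The geometries, the harmonic frequencies and the energies all come from one level, B3LYP-D3(BJ)/def2-SVP in the gas phase; the class is one in which two molecules become one; both reaction energies are differences between the separate, relaxed molecules of the two sides, product side less reactant side. A correction of +2.9 kcal/mol leads from this step's reaction energy of -27.0 kcal/mol in electronic energy to -24.1 kcal/mol with zero-point energy. Zero-point energy is what vibrations hold even at absolute zero; two molecules end as one, so free motion has turned into further vibrations, and the product side holds more zero-point energy. Leaving the class aside and counting all 22,029 computed steps in which two molecules become one, none larger than 28 non-hydrogen atoms, the middle one of the corrections is +4.5 kcal/mol; four in five stay between +3.4 kcal/mol and +5.6 kcal/mol; so a step of no known class is estimated by its electronic reaction energy plus 4.5 kcal/mol, with 1.1 kcal/mol as the margin. That margin comes from the classes counted, most of them cycloadditions, and holds less often outside them. Set apart as this class, 289 counted steps show a median correction of +2.9 kcal/mol, with +2.7 kcal/mol to +3.1 kcal/mol for four in five; this step's own correction lies inside that range. The finer rule puts the reaction energy with zero-point energy of a further step of the class at its electronic reaction energy plus 2.9 kcal/mol, margin 0.2 kcal/mol (how far that range reaches from its median); a margin here is on the correction alone, not on the reaction energy's own accuracy. Worked on this step, the rule by the count of molecules gives -22.5 kcal/mol; computed: -24.1 kcal/mol; 1.6 kcal/mol apart, outside the count's margin of 1.1 kcal/mol. With the class's median, -27.0 kcal/mol plus 2.9 kcal/mol, the estimate for this step, -24.1 kcal/mol, meets the computed value to the tenth; here the class's rule comes nearer.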